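`C[C:6]#[N+:4][C-:2](Cl)[C:3](C)=[O:5]`

Let us start with the bonds. C6-O5 is the one new bond that has to form, and no bond breaks outright. C3-O5 drops to a single bond, C2-C3 rises to a double bond, and C6-N4 goes from the triple bond drawn in the reactant to a ring bond. We take the chloro member as our drawing: `C[C:6]#[N+:4][C-:2](Cl)[C:3](C)=[O:5]>>C[c:6]1[n:4][c:2](Cl)[c:3](C)[o:5]1`. The chain runs C6, N4, C2, C3, O5, and the new bond joins its two ends. In the reactant as drawn, N4 carries the plus charge and C2 the minus charge; C3 holds the carbonyl oxygen O5 and a methyl group, and C6 holds a methyl group of its own. Nothing leaves: the product holds the same atoms as the reactant, and N4 stays bonded to both of its neighbours in the chain. The product, `Cc1nc(Cl)c(C)o1`, is a five-membered ring with one nitrogen and one oxygen in it.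

Now, what differs? All four members have the same chain, with the same methyl groups on C3 and C6. The one change is the group on C2. C2 stands in the middle of the chain, bonded to N4 and C3, and it is two bonds from each end of the new bond. So the varied group sits on an atom that is neither end of C6-O5. In the chloro member a chlorine atom stands directly on C2. The other three reach C2 through a carbon: the methyl member `CC#[N+][C-](C)C(C)=O`, the trifluoromethyl member `CC#[N+][C-](C(C)=O)C(F)(F)F` and the tert-butyl member `CC#[N+][C-](C(C)=O)C(C)(C)C`. That carbon bears three hydrogens, three fluorines or three methyl groups, in that order. On the board we therefore have one member joined through a halogen and three joined through carbon.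

How high is the climb to the saddle point for each of them, and what else moves from member to member? For the energies, barriers are counted from the reactant at its lowest located minimum; unless something else is named they are given in electronic energy, in the gas phase, at ωB97M-V/def2-TZVP//B3LYP-D3(BJ)/def2-SVP. For our four groups on C2, in rising order of the barrier in electronic energy above the reactant at its lowest located minimum at ωB97M-V/def2-TZVP//B3LYP-D3(BJ)/def2-SVP in the gas phase: the trifluoromethyl member, -0.1 kcal/mol; the methyl member, 1.4 kcal/mol, and the chloro member, 1.6 kcal/mol, about the same; the tert-butyl member, 4.6 kcal/mol. Set end to end, the series spans a range of 4.7 kcal/mol between the lowest and the highest value of the barrier in electronic energy above the reactant at its lowest located minimum at ωB97M-V/def2-TZVP//B3LYP-D3(BJ)/def2-SVP in the gas phase in the series.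

We turn to the other side of the arrow. How much energy separates each open chain from its ring? For the whole reaction, in rising order of the reaction energy in electronic energy between the separate, relaxed molecules of the two sides at ωB97M-V/def2-TZVP//B3LYP-D3(BJ)/def2-SVP in the gas phase: the methyl member, -52.3 kcal/mol, and the chloro member, -51.3 kcal/mol, about the same; the tert-butyl member, -49.4 kcal/mol; the trifluoromethyl member, -48.1 kcal/mol.

Does the reaction energy go along with the barrier here?

Among the four members, in three of the five pairs that differ in both, the lower barrier in electronic energy above the reactant at its lowest located minimum at ωB97M-V/def2-TZVP//B3LYP-D3(BJ)/def2-SVP in the gas phase goes with the higher reaction energy between the separate, relaxed molecules of the two sides, in the other two with the lower: the two do not go one way together.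

Next comes the new bond itself; bond orders are Wiberg bond orders in the IAO basis, at B3LYP-D3(BJ)/def2-SVP. How far has C6-O5 come at the saddle point in each member? We start with the methyl and chloro members: C6-O5 has made 12% of its change in bond order at the transition state of the methyl member, and C6-O5 has made 12% of its change in bond order at the transition state of the chloro member. Turning to the tert-butyl and trifluoromethyl members, C6-O5 has made 9% of its change in bond order at the transition state of the tert-butyl member, and C6-O5 has made 8% of its change in bond order at the transition state of the trifluoromethyl member. The transition state is early in all four members.

How wide is the gap between the two ends of the chain at that point? The optimised structures have C6-O5 at 2.44 Å at the transition state of the methyl member and C6-O5 at 2.45 Å at the transition state of the chloro member. The other two have C6-O5 at 2.48 Å at the transition state of the tert-butyl member and C6-O5 at 2.55 Å at the transition state of the trifluoromethyl member.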